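The question: in `C[N:9]=[N+:7]=[N-:6].CN(C)[CH:5]=[CH2:2]>>CN(C)[C@H:5]1[N:9](C)[N:7]=[N:6][CH2:2]1`, which bonds change between which atoms, and what barrier does the step carry? On the azide, a methyl group sits on N9, one end of the chain of three nitrogens. N7, in the middle of that chain, carries the positive formal charge. N6, at the other end, carries the negative formal charge and bears no group. On the alkene, a dimethylamino group and one hydrogen sit on C5, and C2 is a methylene end with two hydrogens.

As drawn, from left to right, this step is a 1,3-dipolar cycloaddition of an azide to an alkene.

Each end of the azide chain meets one end of the carbon-carbon double bond. N9, the nitrogen with the methyl group, meets C5, the carbon with the dimethylamino group, and the new bond N9-C5 forms. N6, the nitrogen with no group, meets the methylene end, and the new bond N6-C2 forms in the same step. Two bonds form and none breaks. C5-C2 drops to a single bond, and N9-N7 drops to a single bond. N7-N6 is drawn as a double bond on both sides of the arrow. The methyl group, the dimethylamino group and the hydrogens stay on the atoms that carry them in the reactants.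

The product `CN(C)[C@@H:5]1[CH2:2][N:6]=[N:7][N:9]1C` holds a new ring through C5, N9, N7, N6 and C2. C5 now bears N9, C2, the dimethylamino group and one hydrogen, and it is drawn as a stereocentre of one configuration. N9 bears its methyl group, C5 and N7, and N7 and N6 are drawn without formal charge.

B3LYP-D3(BJ)/def2-SVP for energies, geometries and harmonic frequencies alike, ideal gases at 298.15 K and 1 atm each; in this class two molecules meet at the saddle point, and barriers count from the separated molecules. From electronic to Gibbs free energy a barrier adds three changes: zero-point energy, thermal enthalpy, and entropy times minus the temperature. In electronic energy 10.5 kcal/mol, in free energy 23.6 kcal/mol: this reaction's correction comes to +13.1 kcal/mol. Two molecules become one unit at the saddle point, so free motion turns into vibration: the entropy term alone comes to +12.5 kcal/mol. Over 470 counted reactions of the class: a median of +13.9 kcal/mol, +12.9 kcal/mol to +15.1 kcal/mol for four in five; here it lies inside that range. Adding 13.9 kcal/mol to the electronic barrier of each of these reactions gave the one in free energy to within 1.2 kcal/mol in at least four cases in five: the margin to keep. Here: 24.4 kcal/mol by the sum, 23.6 kcal/mol by the calculation: 0.8 kcal/mol apart, inside the margin.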